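Question: which bonds are new and which are gone between the two sides of `CC(=O)OC[N+:10](=[CH2:9])[CH-:6][C:2](C)=[C:5](C)[CH3:4]>>CC(=O)OC[N:10]([CH3:9])/[CH:6]=[C:2](/C)[C:5](C)=[CH2:4]`?

C4 is a methyl carbon on C5, and C5 bears a second methyl group; C9 is a methylene carbon doubly bonded to N10, and N10 also bears the acetoxymethyl group. As drawn, from left to right, this step is a [1,6] shift of hydrogen from a methyl group, cis to the dipole on the far carbon of the vinyl group, to the methylene end of a vinyl azomethine ylide, giving an N-methyl-1-aminodiene.

The reactant, `[CH2:9]=[N+:10]([CH-:6][C:2](C)=[C:5](C)[CH3:4])COC(C)=O`, is a neutral molecule drawn with two formal charges, plus on N10 and minus on C6. The product, `[CH2:4]=[C:5](C)/[C:2](C)=[CH:6]\[N:10]([CH3:9])COC(C)=O`, is drawn with no formal charge: its nitrogen N10 is an amine nitrogen with C9 as a methyl group, and its diene runs from C6 through C2 and C5 to C4. The two sides are isomers. One bond is new on the product side, H4-C9, and one is gone, H4-C4. The chain between the two carbons that exchange H4 runs C4, C5, C2, C6, N10, C9, which makes six atoms. Along that chain, C4-C5 rises to a double bond, C5-C2 drops to a single bond, C2-C6 rises to a double bond, and N10-C9 drops to a single bond. Across C2-C6 in the product, N10 and C5 are drawn cis. C4 ends as a methylene end of the diene.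

The geometries, the harmonic frequencies and the energies all come from one level, B3LYP-D3(BJ)/def2-SVP in the gas phase; in this class one molecule becomes another; each reaction energy is the difference between the reactant and the product, each at its lowest located minimum: what the product side has, less what the reactant side has; each species counts as an ideal gas at 1 atm, 298.15 K; what is called the entropy term is minus the temperature times the change of entropy: plus where entropy is lost, minus where it is gained. The electronic reaction energy of this step, -27.3 kcal/mol, becomes -26.1 kcal/mol in free energy: the correction amounts to +1.2 kcal/mol. By itself the entropy term is +0.1 kcal/mol: no molecule is gained or lost, so almost none of the free motion becomes vibration, or vibration free motion; beside the entropy term stands +1.1 kcal/mol of zero-point energy and thermal enthalpy. Taking every class together, over 17,607 computed steps in which one molecule becomes another, none larger than 26 non-hydrogen atoms, +0.1 kcal/mol is the median correction, and from -1.6 kcal/mol to +3.1 kcal/mol lie four in five; without a class to go by, the rule by the count of molecules gives the estimate: the electronic reaction energy itself, with a margin of 3.0 kcal/mol. +1.4 kcal/mol is the median correction of 127 counted steps of this one class; four in five of them lie from +0.3 kcal/mol to +2.5 kcal/mol; this step lies inside that range. With the class known, add 1.4 kcal/mol to a further step's electronic reaction energy to get the one in free energy, with a margin of 1.1 kcal/mol, which is that range's greatest distance from the median and holds at least four in five of the counted corrections; both margins are on the correction between the two kinds of energy, neither on the level's own error; 1.1 kcal/mol on a median correction of 1.4 kcal/mol: more than half: what the class adds for a further step is the direction of the correction more than a number. Worked on this step, the rule by the count of molecules keeps -27.3 kcal/mol; the calculation has -26.1 kcal/mol; the two lie 1.2 kcal/mol apart, inside the count's margin of 3.0 kcal/mol. With the class known, -27.3 kcal/mol plus 1.4 kcal/mol comes to -25.9 kcal/mol, which leaves 0.2 kcal/mol to the computed -26.1 kcal/mol, inside the class's margin of 1.1 kcal/mol; on this step the class's rule is the closer of the two.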